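On seeing `[H]/N=C\[CH:4](O)/[C-:9]=[O+:5]\[H]`, the forecaster thought of the carbon drawn with the negative charge, C9, as a carbene centre bearing a hydroxyl group. It reasoned that this carbon would carry a lone pair and an empty orbital partly filled from O5. The forecaster pictured H4 moving from C4 with its bonding pair into that orbital.

What the drawn structures show can be said without any such picture. In the reactant H4 sits on C4, which also bears a hydroxyl group and is joined to the imine carbon. In the product `[H]/N=C\[C:4](O)=[CH:9]/[OH:5]` the same hydrogen sits on C9. The bond C4-H4 breaks, the bond C9-H4 forms, C4-C9 rises to a double bond, and C9-O5 drops to a single bond. The formal charges on C9 and O5 are gone in the product. The reacting atoms C4, H4 and C9 form a ring of three atoms at the saddle point.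

Toward the barrier the forecaster argued from two sides. The hydroxyl group on C9 was thought to steady the carbene centre, so that it should accept the hydrogen with some reluctance. The forecaster reasoned that the hydroxyl group on C4 and the neighbouring imine would support positive charge arising at C4 (probably a mistake in the case of the imine, which is joined through its carbon and withdraws electrons), and that H4 would leave with the character of a hydride. It expected the conjugated product to lie well below the reactant. From this the forecaster inferred that the transition state should come before the midpoint of the path. The bond to C4 was expected to be stretched only a little, while the new bond to C9 should still be the longer of the two.

The geometry is the place to begin. The optimised saddle point has C9-H4 at 1.35 Å at the transition state, against C9-H4 at 1.10 Å at the product end of the path. For this forming bond, the blind forecast of 1.40 Å for C9-H4 at the transition state is 0.05 Å longer than the calculated value and counts as a hit. The bond that is given up starts with C4-H4 at 1.12 Å at the reactant end of the path, and the saddle point shows C4-H4 at 1.34 Å at the transition state. The forecast of 1.30 Å for C4-H4 is 0.04 Å shorter than the calculated value and counts as a hit.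

Lengths alone leave open how the electrons have moved. A note on definitions comes here: charges are IAO charges and bond orders are Wiberg bond orders in the IAO basis, at B3LYP-D3(BJ)/def2-SVP. The migrating hydrogen is bound at the saddle point with a bond order of 0.43 for C9-H4 at the transition state and a bond order of 0.44 for C4-H4. The carbon framework shows a bond order of 1.30 for C4-C9, and the link to oxygen shows a bond order of 1.20 for C9-O5. Set against the two ends of the path, C9-H4 has made 44% of its change in bond order, and C4-H4 has made 50% of its change in bond order. In the calculation the two forming and breaking bonds have made 47% of their change in bond order on average. On the position of the saddle point along the path, the blind forecast that the transition state would be early does not hold: the transition state is central. As computed, the path has a single stage.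

The energies remain, and their convention is this: barriers are counted from the minimum at the reactant end of the path; unless something else is named they are given in electronic energy, in the gas phase, at M06-2X/def2-TZVP//B3LYP-D3(BJ)/def2-SVP. The step ends with a reaction energy of -47.9 kcal/mol in electronic energy between the minima at the two ends of the path at M06-2X/def2-TZVP//B3LYP-D3(BJ)/def2-SVP in the gas phase. How firmly the height of the saddle point is fixed can be judged from other functionals on the same structures, which yield a barrier in electronic energy above the minimum at the reactant end of the path at B3LYP-D3(BJ)/def2-SVP in the gas phase that comes to 18.4 kcal/mol and a barrier in electronic energy above the minimum at the reactant end of the path at ωB97M-V/def2-TZVP//B3LYP-D3(BJ)/def2-SVP in the gas phase that comes to 19.8 kcal/mol. The reference treatment yields a barrier in electronic energy above the minimum at the reactant end of the path at M06-2X/def2-TZVP//B3LYP-D3(BJ)/def2-SVP in the gas phase that comes to 19.1 kcal/mol. Against that figure, the blind forecast of 17.0 kcal/mol for the barrier in electronic energy above the minimum at the reactant end of the path at M06-2X/def2-TZVP//B3LYP-D3(BJ)/def2-SVP in the gas phase lies 2.1 kcal/mol under the calculated value.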